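`FC(F)(F)/[CH:6]=[CH:7]/[CH:3]=[CH:10]\[CH:5]=[CH:4]/[CH2:11]C(F)(F)F`

A trifluoromethyl group is bonded to each of the two end carbons of the reacting stretch, C6 and C11, in the reaction `FC(F)(F)/[CH:6]=[CH:7]/[CH:3]=[CH:10]\[CH:5]=[CH:4]/[CH2:11]C(F)(F)F>>FC(F)(F)[CH2:6]\[CH:7]=[CH:3]/[CH:10]=[CH:5]\[CH:4]=[CH:11]\C(F)(F)F`.

As drawn, from left to right, this step is a [1,7]-sigmatropic hydrogen shift.

The reacting stretch runs C6, C7, C3, C10, C5, C4, C11, seven carbons in an unbranched line. In the reactant `FC(F)(F)/C=C/C=C\C=C/CC(F)(F)F`, C6 is a vinylic carbon that bears one hydrogen and its trifluoromethyl group, and it is doubly bonded to C7. C11 is a saturated methylene carbon that bears H11, a second hydrogen and its trifluoromethyl group, and it is singly bonded to C4. Three double bonds lie along the line, C6-C7, C3-C10 and C4-C5, and they alternate with the single bonds C3-C7, C5-C10 and C4-C11, so the molecule is a conjugated triene with a saturated carbon at one end. C7, C3, C10, C5 and C4 each bear one hydrogen and no other substituent.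

The C11-H11 bond breaks and the H11-C6 bond forms in the same step, which joins H11 to the opposite end of the line. All six carbon-carbon bonds between C6 and C11 change their order. C6-C7 drops to a single bond, C3-C7 rises to a double bond, C3-C10 drops to a single bond, C5-C10 rises to a double bond, C4-C5 drops to a single bond, and C4-C11 rises to a double bond. The second hydrogen on C11 stays bonded to it, the hydrogens on C7, C3, C10, C5 and C4 stay on their carbons, and both trifluoromethyl groups keep their three carbon-fluorine bonds.

In the product `FC(F)(F)/C=C/C=C\C=C/CC(F)(F)F`, C6 is the saturated methylene carbon, now bearing the former H11, and C11 is a vinylic carbon with one hydrogen. The drawn structure is that of the reactant, with the labels reversed along the line.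

Counted from the reactant at its lowest located minimum; in this class one molecule passes through the saddle point; all at B3LYP-D3(BJ)/def2-SVP, geometries and harmonic frequencies too, as an ideal gas at 298.15 K and 1 atm. The Gibbs free energy of activation is the electronic barrier plus the changes in zero-point energy and thermal enthalpy, plus the entropy term, which is minus the temperature times the change in entropy. A correction of -0.4 kcal/mol leads from 21.7 kcal/mol in electronic energy to 21.3 kcal/mol in free energy. 333 reactions counted for the class: a median correction of -0.6 kcal/mol, four in five between -1.4 kcal/mol and 0.0 kcal/mol; here it lies inside that range. A margin of 0.8 kcal/mol around the electronic barrier less 0.6 kcal/mol took in at least four in five of these reactions: keep it for a further reaction. What the median correction gives here, 21.1 kcal/mol, misses the computed 21.3 kcal/mol by 0.2 kcal/mol: inside the margin. B3LYP-D3(BJ)/def2-SVP puts this step's electronic barrier too low: on the same geometries ωB97M-V/def2-TZVP gives 28.7 kcal/mol.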